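Reading `C/[CH:4]=[N+:9](/C)[O-:5].[CH2:2]=[S:8]>>C[C@@H:4]1[N:9](C)[O:5][CH2:2][S:8]1` from the left, a methyl group and a hydrogen sit on C4, a methyl group sits on the neighbouring N9, and O5, bonded to N9, bears a formal negative charge against the formal positive charge on N9. The partner has two hydrogens on C2, which is double-bonded to S8. As drawn, from left to right, this step is a 1,3-dipolar cycloaddition of a nitrone to a thiocarbonyl group. The nitrone is the molecule with the C4-N9 double bond, and the thiocarbonyl compound is the one with the S8-C2 double bond. The product side holds one molecule, with no formal charges. C4-S8 is a new bond, and O5-C2 is a new bond. C4-N9 drops to a single bond, and S8-C2 drops to a single bond. The product is a saturated five-membered ring of two carbons, a nitrogen, an oxygen and a sulfur. C4 there bears a methyl group, a hydrogen, N9 and S8, and is drawn with one defined configuration. C2 bears two hydrogens between O5 and S8. Electronic energies in the gas phase are used throughout; each reaction energy is taken between the separate, relaxed molecules of the two sides; the two levels differ in how the energy is computed, not in the structures: the geometries are those of B3LYP-D3(BJ)/def2-SVP. This step's reaction energy is -24.8 kcal/mol at B3LYP/def2-SVP and -31.3 kcal/mol at B3LYP-D3(BJ)/def2-SVP: a shift of -6.5 kcal/mol. For this class (40 counted steps), the median shift is -7.9 kcal/mol and eight of ten fall between -9.8 kcal/mol and -6.5 kcal/mol; this step is among those counted and lies at the upper end of that span. For a further step in this class, the reaction energy at B3LYP-D3(BJ)/def2-SVP is estimated as the one at B3LYP/def2-SVP less 7.9 kcal/mol, with a margin of 1.9 kcal/mol, that span's farthest reach from its median; what the margin covers is the shift's spread among the counted steps, not the error of either level. Worked on this step, -24.8 kcal/mol less 7.9 kcal/mol makes -32.7 kcal/mol; at B3LYP-D3(BJ)/def2-SVP the calculation gives -31.3 kcal/mol, a gap of 1.4 kcal/mol, inside the margin.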